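Two paths leave one ring ketone, and they part in the geometry of the alkene they end in. The starting structure is the cyclobutenone `CO[C@@H:5]1[C:8](=O)[CH:9]=[C:2]1C1CC1`, and the second path is drawn from its mirror image `CO[C@H:5]1[C:8](=O)[CH:9]=[C:2]1C1CC1`, which differs in the configuration at C5 alone. That choice is arbitrary, as either enantiomer can take either path. The ring of this ketone has four atoms. C5 carries the methoxy group and a hydrogen, C8 is the ketone carbon, C9 bears a hydrogen, and C2 bears the cyclopropyl group. The ring double bond joins C9 and C2.

The labelled scheme `CO[C@@H:5]1[C:8](=O)[CH:9]=[C:2]1C1CC1>>CO/[CH:5]=[C:2](/C1CC1)[CH:9]=[C:8]=O` sets out what happens to these atoms. C8-C5 breaks. C8-C9 rises to a double bond, C2-C5 rises to a double bond, and C9-C2 drops to a single bond. The ring is gone, the oxygen on C8 now belongs to a ketene, and the cyclopropyl and methoxy groups keep their bonds as drawn. The list of changing bonds is identical on the two paths, and what differs is the name of the alkene. In the Z-alkene `CO/[CH:5]=[C:2](\[CH:9]=[C:8]=O)C1CC1`, the methoxy group on C5 and the arm that ends in C8 stand on one side of C2-C5. In the E-alkene `CO/C=C(/C=C=O)C1CC1`, the methoxy group stands on the side of the cyclopropyl group, across from that arm.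

Three questions are open. How long is the breaking bond at each transition state? How high is each barrier? What sets the two saddle points apart?

The bond to look at in each saddle point is C8-C5. The optimised structures have C8-C5 at 2.10 Å at the Z-alkene transition state and C8-C5 at 2.09 Å at the E-alkene transition state.

Next comes the height of each saddle point, and here a convention is needed: energies are given in electronic energy at ωB97M-V/def2-TZVP//B3LYP-D3(BJ)/def2-SVP in the gas phase, unless something else is named, and a barrier is counted from the reactant at its lowest located minimum. From the Z-alkene path to the E-alkene path the barrier in electronic energy above the reactant at its lowest located minimum at ωB97M-V/def2-TZVP//B3LYP-D3(BJ)/def2-SVP in the gas phase goes down by 12.4 kcal/mol, from 37.0 kcal/mol to 24.6 kcal/mol. On these barriers, the E-alkene path is favoured over the Z-alkene path, of the paths computed.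

What separates the two saddle points? The breaking bond comes up for comparison again, and in the calculation C8-C5 at the Z-alkene transition state, 2.10 Å, and that bond at the E-alkene transition state, 2.09 Å, are about the same. How far has each path come at its saddle point, judged by the bonds that change? By bond order is meant the Wiberg bond order in the IAO basis, at B3LYP-D3(BJ)/def2-SVP. The transition state is central in both paths.

How do the two alkenes stand in energy against the ring they come from? The reaction energy in electronic energy between the separate, relaxed molecules of the two sides at ωB97M-V/def2-TZVP//B3LYP-D3(BJ)/def2-SVP in the gas phase on the Z-alkene path, -1.7 kcal/mol, is lower than that on the E-alkene path, 1.0 kcal/mol.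

For the method that produced the geometries, the barrier in electronic energy above the reactant at its lowest located minimum at B3LYP-D3(BJ)/def2-SVP in the gas phase on the E-alkene path, 20.9 kcal/mol, is lower than that on the Z-alkene path, 34.3 kcal/mol.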